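The forecaster thought first of the carbon of the nitrile oxide in this reaction: `c1cc(ccc1)[C@@H]1N(C[CH:6]=[CH2:9])[C@H](c2ccccc2)C/C([C@H]1C)=N\OCc1ccccc1.c1(ccc(F)cc1)[C:3]#[N+:1][O-:5]>>c1c(F)ccc(c1)[C:3]1[CH2:9][C@@H:6]([O:5][N:1]=1)CN1[C@@H](c2ccccc2)[C@@H](/C(C[C@H]1c1ccccc1)=N/OCc1ccccc1)C`. In kind, the step is a cycloaddition of a nitrile oxide to a terminal alkene. The forecaster saw the drawings, the bonds that change, the method and the questions, and no number. It reasoned that C3 must bend away from linearity and that this distortion would cost much of the barrier.

What can be read off the drawing with certainty? C3 is bonded to the fluorophenyl ring and to N1, and N1 is bonded to O5. C6 and C9 are the two alkene carbons of the allyl arm on the ring nitrogen, and C9 is the terminal one. Between the two drawings C9-C3 and C6-O5 form, and C9-C6 turns into a single bond. The product carries a new five-membered ring.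

What has to be known beyond that? Three things: how high the barrier is, how long C9-C3 is at the saddle point, and how long C6-O5 is there. The drawing answers none of these, so the forecaster's grounds come next.

The forecaster expected carbon-carbon bond formation to run in front of carbon-oxygen bond formation. It expected C9-C3 to be the shorter forming bond at the transition state. It reasoned that C6-O5 should stay longer because O5 would be a less developed partner and C6 would carry a large aminomethyl substituent.

The forecaster judged that the fluorine should be only a mild perturbation. It assumed that the unactivated alkene and the weakly withdrawing allylic nitrogen would accelerate neither partner especially. It expected the allyl arm to reach away from the flanking phenyl groups, so that the transition state should pay little direct penalty. It reasoned that this large substrate with its three aromatic rings should hold the nitrile oxide by attraction before reaction. It expected some of that attraction to be lost at the transition state, and that loss should raise the barrier.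

What does the calculation have to say on each point? Both energies and geometries are those of OrbMol v2 (a neural network potential). The potential imitates ωB97M-V/def2-TZVPD. Geometries and energies both carry a correction from a small network trained on similar steps at the potential's target DFT level. For everything below, barriers are counted from the partners' complex, in gas-phase electronic energy.

What is the barrier? The step faces a 19.9 kcal/mol barrier. The blind forecast of 15.0 kcal/mol for the barrier lies 4.9 kcal/mol under the calculated value. The start is one located arrangement of the partners, in one conformer, which need not be the lowest.

What separates reactants and product in energy? This step has a -42.6 kcal/mol reaction energy, between the path's two minima.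

How much have the bonds changed at the transition state? That question needs a measure: charges and Wiberg bond orders are from GFN2-xTB. For the new contacts, the saddle point has C9-C3 with a bond order of 0.26 in the transition structure and C6-O5 with a bond order of 0.18. And the bonds of the reactants whose order goes down? The same saddle point has C9-C6 with a bond order of 1.70 at the transition state, C3-N1 with a bond order of 2.05 and N1-O5 with a bond order of 1.39.

Which way does charge go between the partners? The substrate has given up electron density at the transition state, and the fluorophenyl nitrile oxide has taken up electron density at the transition state.

What lengths do the new bonds have in the product? The computation shows C9-C3 of length 1.51 Å at the path's product end and C6-O5 at 1.45 Å in the path's last minimum.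

And how long are these two bonds at the transition state? The saddle point shows a C9-C3 length of 2.17 Å. The forecast of 2.21 Å for C9-C3 is 0.04 Å longer than the calculated value. For the other new bond, the same structure has a C6-O5 separation of 2.31 Å in the transition state. The forecast of 2.40 Å for C6-O5 is 0.09 Å longer than the calculated value.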